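Bonds that have to change in `C1CC1[C@H:7]1[N:1]=[CH:9][CH2:6]1>>C1CC1/[CH:7]=[N:1]/[CH:9]=[CH2:6]`: C6-C7 breaks, C6-C9 rises to a double bond, N1-C7 rises to a double bond, and C9-N1 drops to a single bond. One bond breaks and none forms between atoms that start apart.

Read the reactant round its ring: N1, C9, C6, C7, and back to N1. That is a four-membered ring with one double bond, C9-N1, and three single bonds. C9 carries one hydrogen, C6 is a methylene carbon with two, and C7 carries one hydrogen and the cyclopropyl group. C7 is the stereocentre of the reactant.

The product is an open chain, C6, C9, N1, C7, with a double bond at each end and the single bond C9-N1 in the middle. C6 is now a terminal methylene, and C7 is an imine carbon still carrying its hydrogen and the cyclopropyl group. The stereocentre is gone: C7 has three neighbours in the product.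

Now push arrows. The pair of C6-C7 moves in between C6 and C9, and the second pair of the C9-N1 double bond moves over to N1-C7. That moves four electrons over the four ring atoms. Every hydrogen ends on the carbon it started on. The cyclopropyl group comes along unchanged: its three-membered ring is attached at C7, and none of its bonds takes part. N1 keeps its two neighbours, C7 and C9, on both sides of the arrow; what changes at N1 is which of them holds the double bond. The bond that has to go is C6-C7, between the methylene carbon and the carbon bearing the cyclopropyl group. How high is the saddle point for opening the ring there?

Energies are electronic, at B3LYP-D3(BJ)/def2-SVP; the barrier is counted from the minimum at the reactant end of the path; each number in a solvent rests on single points at the gas-phase geometries and is set against the gas phase; 0.5 kcal/mol or less counts as about the same. For this opening the calculation finds a barrier of 29.1 kcal/mol in the gas phase. The conductor-like model raises the barrier by 0.2 kcal/mol in acetonitrile and raises it by 0.1 kcal/mol in toluene: both count as about the same as in the gas phase. SMD raises the barrier by 1.0 kcal/mol in acetonitrile and raises it by 0.7 kcal/mol in toluene. Between the conductor-like model and SMD the barrier differs most for acetonitrile: by 0.8 kcal/mol, SMD's being the higher. The charges are IAO charges. The labelled atoms are N1, C6, C7 and C9, the four ring atoms of the drawn reactant and the chain of the drawn product: at them C6-C7 breaks, C6-C9 and N1-C7 rise to double bonds, and C9-N1 drops to a single bond. Signs aside, the labelled atoms bear 0.13 e more charge at the transition state than at the reactant end of the path. Take 100 steps computed alike whose labelled atoms bear over 0.10 e more charge, signs aside, at the transition state: acetonitrile in the conductor-like model lowers the barrier in 64 of them, leaves it about the same in 20 and raises it in 16; this step is among the 20 with about the same barrier; in SMD acetonitrile raises this step's barrier.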